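The forecaster could see the structures, the bonds that change, the level and the medium, and it could see no number of the calculation. The reaction as drawn is `FC(F)(F)/[CH:9]=[CH:7]/[CH:1]=[CH2:8].c1coc(C[CH:3]=[O:4])c1>>FC(F)(F)[C@H:9]1[CH:7]=[CH:1][CH2:8][O:4][C@H:3]1Cc1ccco1`. The step drawn here, read from left to right, is a hetero-Diels-Alder reaction of a diene with a heterodienophile. Of the two molecules, partner A is `[CH2:8]=[CH:1]/[CH:7]=[CH:9]/C(F)(F)F`, which bears C1, C7, C8 and C9, and partner B is `[O:4]=[CH:3]Cc1ccco1`, which bears C3 and O4.

What changes in the drawing? Two bonds form, C9-C3 and C8-O4, and a ring of six atoms closes. C3-O4 drops to a single bond. C9-C7 and C1-C8 drop to single bonds, and C7-C1 rises to a double bond. The trifluoromethyl group stands on C9, a methylene link to the furan ring stands on C3, and C8 is a methylene end.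

How high should the barrier be? The forecaster reasoned that the trifluoromethyl group would drain the diene of electron density and make it a poor donor. It judged the aldehyde a mediocre acceptor. It concluded that the pair would be poorly matched and that the barrier would stand above that of an activated pair.

How long should the two forming bonds be at the transition state? The forecaster reasoned that C9-C3 would form between two substituted centres and would be the longer of the two. It expected C8-O4, at the bare methylene end, to be the shorter one.

Where should the transition state lie on the path? The forecaster reasoned from the barrier and the bond lengths it expected. It judged that the transition state would sit roughly midway along the path.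

Now the calculation, and the form of the path comes before any detail. In the calculation, along the path the bonds change in one stage.

What do the forming bonds measure at the saddle point? The optimised structure has C9-C3 measuring 2.07 Å at the transition state. The forecast of 2.28 Å for C9-C3 came out 0.21 Å too long. The oxygen end shows C8-O4 measuring 2.00 Å. The forecast of 2.02 Å for C8-O4 came out 0.02 Å too long, which counts as a hit. The finished ring closes with C9-C3 measuring 1.55 Å at the product end of the path and C8-O4 measuring 1.42 Å.

One convention comes in here: bond orders are Wiberg bond orders in the IAO basis and charges are IAO charges, at B3LYP-D3(BJ)/def2-SVP.

How far have the bonds come? The two new bonds show a bond order of 0.45 for C9-C3 at the transition state and a bond order of 0.38 for C8-O4. The four-carbon chain carries a bond order of 1.36 for C9-C7, a bond order of 1.44 for C7-C1 and a bond order of 1.45 for C1-C8. The aldehyde group carries a bond order of 1.44 for C3-O4. C9-C3 stands at 47% of its change in bond order, and C8-O4 stands at 39% of its change in bond order. On average the two forming bonds stand at 43% of their change in bond order. The blind forecast that the transition state would be central holds: this is a central transition state.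

How much charge crosses between the partners? Partner A has given up 0.16 e of charge at the transition state, and partner B has taken up 0.16 e of charge at the transition state. The methylene end shows -0.26 e on C8 at the reactant end of the path, then -0.11 e on C8 at the transition state. The aldehyde carbon shows 0.28 e on C3 at the reactant end of the path, then 0.18 e on C3 at the transition state. For the frontier orbitals, the gap from the HOMO of partner A to the LUMO of partner B at B3LYP-D3(BJ)/def2-SVP, 6.2 eV, is larger than the gap from the HOMO of partner B to the LUMO of partner A at B3LYP-D3(BJ)/def2-SVP, 4.4 eV.

What remains is the energy. The level is ωB97M-V/def2-TZVP//B3LYP-D3(BJ)/def2-SVP in the gas phase, the energies are given in electronic energy and a barrier is counted from the separated molecules, unless something else is named. Between the two ends of the step stands a -27.8 kcal/mol reaction energy at ωB97M-V/def2-TZVP//B3LYP-D3(BJ)/def2-SVP in the gas phase, in electronic energy, between the separate, relaxed molecules of the two sides. The climb to the transition state comes to a barrier of 23.0 kcal/mol at ωB97M-V/def2-TZVP//B3LYP-D3(BJ)/def2-SVP in the gas phase, in electronic energy, above the separated molecules. The blind forecast of 31.0 kcal/mol for the barrier in electronic energy above the separated molecules at ωB97M-V/def2-TZVP//B3LYP-D3(BJ)/def2-SVP in the gas phase came out 8.0 kcal/mol too high.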